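Start with what the drawings settle. `O=[S:7]1(=O)[CH2:8][CH:1]=[CH:3][CH2:5]1` and `CC(C)(C)[C:3]1=[CH:1][CH2:8][S:7](=O)(=O)[CH2:5]1` are both five-membered rings with one sulfur. In each, S7 carries two oxygens and sits between C5 and C8, and a double bond joins C1 and C3. C8-S7 and C5-S7 break, sulfur dioxide leaves, and a diene remains. The one difference stands on C3: hydrogen in one member, a tert-butyl group in the other. C3 belongs to neither breaking bond, but it is bonded to C5, which loses its bond to S7.

What should a group in that position do? From the structures, the tert-butyl group would raise the energy of the reactant ring. The forecaster expected that penalty to ease as the ring opens. It also reasoned that the group would stabilise the substituted double bond developing at C3. The forecaster mistakenly thought the group would slightly disfavour the shape the opening diene must take (a tert-butyl group in that position in fact shifts a diene from s-trans towards that s-cis shape), and it judged that these effects would largely cancel. The forecaster concluded that the tert-butyl member would have the lower barrier by a small margin.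

The level is ωB97M-V/def2-TZVP//B3LYP-D3(BJ)/def2-SVP in the gas phase and the energies are given in electronic energy, unless something else is named; a barrier is counted from the reactant at its lowest located minimum. As to which member sits below the other, the blind forecast that the tert-butyl member would have the lower barrier does not hold: the barrier in electronic energy above the reactant at its lowest located minimum at ωB97M-V/def2-TZVP//B3LYP-D3(BJ)/def2-SVP in the gas phase for the tert-butyl member, 35.8 kcal/mol, is higher than that for the hydrogen member, 33.4 kcal/mol. The blind forecast of 1.5 kcal/mol for the gap by which the tert-butyl member would lie below the other, both barriers taken in electronic energy above the reactant at its lowest located minimum at ωB97M-V/def2-TZVP//B3LYP-D3(BJ)/def2-SVP in the gas phase, came out 3.9 kcal/mol too large. Taken as one number, the barrier in electronic energy above the reactant at its lowest located minimum at ωB97M-V/def2-TZVP//B3LYP-D3(BJ)/def2-SVP in the gas phase of the tert-butyl member lies 2.4 kcal/mol above that of the hydrogen member.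

Is one number enough? Each transition state has to be examined, beginning with the question of how far C8-S7 and C5-S7 have come. Charges are IAO charges and bond orders are Wiberg bond orders in the IAO basis, at B3LYP-D3(BJ)/def2-SVP. The transition state is central in both members, and the two members are about the same in the mean share of their change in bond order that the two breaking bonds have made and the charge on S7, all at the transition state.

C5 is bonded to C3 and C8 to C1, and the next thing to ask is how evenly C5-S7 and C8-S7 break. In the hydrogen member, at the transition state of the hydrogen member, C5-S7 and C8-S7 are about equally far along. For the pair, the synchronicity at the transition state of the hydrogen member, 1.00, is larger than that at the transition state of the tert-butyl member, 0.87.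

What charge sits on the two carbons that part from S7? The hydrogen member shows a charge of -0.32 e on C8 at the transition state of the hydrogen member and a charge of -0.33 e on C5. The tert-butyl member shows a charge of -0.30 e on C8 at the transition state of the tert-butyl member and a charge of -0.35 e on C5.

Where does the step end, once the products are apart? The reaction energy in electronic energy between the separate, relaxed molecules of the two sides at ωB97M-V/def2-TZVP//B3LYP-D3(BJ)/def2-SVP in the gas phase for the tert-butyl member, 21.8 kcal/mol, is higher than that for the hydrogen member, 16.6 kcal/mol.

One check remains: how do the two barriers stand at the level that supplied the geometries? The barrier in electronic energy above the reactant at its lowest located minimum at B3LYP-D3(BJ)/def2-SVP in the gas phase for the tert-butyl member, 20.9 kcal/mol, is higher than that for the hydrogen member, 19.3 kcal/mol.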